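Let us put the step on the board: `C[S@:6](=[O:9])[C:1]1(C2CC2)CC[CH2:8]1>>C[S:6][OH:9].C1CC1[C:1]1=[CH:8]CC1`. The ring is a cyclobutane, four carbons as drawn. C1 is one of those ring carbons, and it carries two groups outside the ring: a cyclopropyl group and the sulfur S6, which itself bears a methyl group and the oxygen O9. Next to C1 in the ring stands C8, a methylene carbon with the hydrogen H8 on it. Reading across the arrow, H8-O9 forms, H8-C8 breaks, C1-S6 breaks, S6-O9 drops to a single bond, and C8-C1 rises to a double bond. O9 stays on S6 and takes up H8 from the neighbouring carbon, and what remains of the ring is a cyclobutene with the cyclopropyl group still on C1.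

As drawn, from left to right, this step is a sulfoxide syn elimination.

Now the questions for the board. How high is the saddle point of this step? One saddle point has several correct barriers, so which number do we mean when we quote one? What happens to that number when we change the kind of energy, and what happens when we change the level on the same structures?

Unless something else is named, barriers are counted from the reactant at its lowest located minimum and given in electronic energy, in the gas phase, at ωB97M-V/def2-TZVP//B3LYP-D3(BJ)/def2-SVP. For this step the calculation gives a barrier of 39.4 kcal/mol at ωB97M-V/def2-TZVP//B3LYP-D3(BJ)/def2-SVP in the gas phase, in electronic energy, above the reactant at its lowest located minimum.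

We start from that bare electronic energy and go through the other kinds one at a time. With zero-point energy we have a barrier of 35.0 kcal/mol at ωB97M-V/def2-TZVP//B3LYP-D3(BJ)/def2-SVP in the gas phase, in electronic energy with zero-point energy, above the reactant at its lowest located minimum. Enthalpy comes next, with a barrier of 35.2 kcal/mol at ωB97M-V/def2-TZVP//B3LYP-D3(BJ)/def2-SVP in the gas phase, in enthalpy, above the reactant at its lowest located minimum.

The free energy of activation is the difference in Gibbs free energy between the saddle point, with its reaction-coordinate mode left out, and the starting minimum, at a stated temperature and standard state.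

The harmonic treatment gives a barrier of 34.4 kcal/mol at ωB97M-V/def2-TZVP//B3LYP-D3(BJ)/def2-SVP in the gas phase, in free energy (harmonic, 1 atm), above the reactant at its lowest located minimum. We can also size the move from bare electronic energy to free energy on the level that made the geometry. The barrier, counted from the reactant at its lowest located minimum, falls by 5.0 kcal/mol when free energy (harmonic, 1 atm) takes the place of electronic energy at B3LYP-D3(BJ)/def2-SVP in the gas phase. Back on our main line, the low modes after Grimme bring a barrier of 34.6 kcal/mol at ωB97M-V/def2-TZVP//B3LYP-D3(BJ)/def2-SVP in the gas phase, in free energy (low modes after Grimme, 1 atm), above the reactant at its lowest located minimum. Then we change the standard state and write a barrier of 34.4 kcal/mol at ωB97M-V/def2-TZVP//B3LYP-D3(BJ)/def2-SVP in the gas phase, in free energy (harmonic, 1 M), above the reactant at its lowest located minimum. The low modes after Grimme on that same standard state bring a barrier of 34.6 kcal/mol at ωB97M-V/def2-TZVP//B3LYP-D3(BJ)/def2-SVP in the gas phase, in free energy (low modes after Grimme, 1 M), above the reactant at its lowest located minimum.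

Now the level of theory. Keeping the structures of the saddle point and of the minima on both sides as B3LYP-D3(BJ)/def2-SVP gave them, the barrier in electronic energy above the reactant at its lowest located minimum in the gas phase is 26.0 kcal/mol at B3LYP-D3(BJ)/def2-SVP, 32.7 kcal/mol at B3LYP-D3(BJ)/def2-TZVP, 28.5 kcal/mol at PBE0-D3(BJ)/def2-SVP, 35.2 kcal/mol at PBE0-D3(BJ)/def2-TZVP and 39.4 kcal/mol at ωB97M-V/def2-TZVP. We compare each of these with the level that made the geometry. For the basis set on the same functional, in electronic energy in the gas phase, the change from B3LYP-D3(BJ)/def2-SVP to B3LYP-D3(BJ)/def2-TZVP//B3LYP-D3(BJ)/def2-SVP raises the barrier, counted from the reactant at its lowest located minimum, by 6.7 kcal/mol. For the functional on the same basis set, in electronic energy in the gas phase, the change from B3LYP-D3(BJ)/def2-SVP to PBE0-D3(BJ)/def2-SVP//B3LYP-D3(BJ)/def2-SVP raises the barrier, counted from the reactant at its lowest located minimum, by 2.5 kcal/mol. With both changed, in electronic energy in the gas phase, the change from B3LYP-D3(BJ)/def2-SVP to PBE0-D3(BJ)/def2-TZVP//B3LYP-D3(BJ)/def2-SVP raises the barrier, counted from the reactant at its lowest located minimum, by 9.2 kcal/mol.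

Where does the step lead? The step has a reaction energy of 3.2 kcal/mol at B3LYP-D3(BJ)/def2-SVP in the gas phase, in electronic energy, between the minima at the two ends of the path. It also has a reaction energy of 13.6 kcal/mol at ωB97M-V/def2-TZVP//B3LYP-D3(BJ)/def2-SVP in the gas phase, in electronic energy, between the minima at the two ends of the path.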